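The step as drawn is `c1c(ccc(OC)c1)/C=C/[CH:1]=[CH:4]/C(=O)c1sc(cc1)C.C1[CH:9]=[CH:3][CH:6]=[CH:7]1.c1(c(Nc2ccccc2)c(c1=O)Nc1ccccc1)=O>>c1cc(C)sc1C([C@H:4]1[C@@H:9]2[CH:3]=[CH:6][C@H:7]([C@@H:1]1/C=C/c1ccc(cc1)OC)C2)=O.c1cccc(c1)Nc1c(c(=O)c1=O)Nc1ccccc1`. In the substrate, C1 and C4 are joined by a double bond. C4 carries the carbonyl group, whose other side bears a methylthiophene ring. C1 carries an alkene arm that ends in a methoxyphenyl ring. In the cyclopentadiene, C7 and C9 are the two ends of the diene, linked to each other through the ring methylene group. The diphenylsquaramide holds none of the labelled atoms and stands on both sides unchanged as drawn.

The reaction is a Diels-Alder reaction of an unsaturated carbonyl compound with a squaramide beside it.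

Which bonds change in the drawing? C1-C7 forms and C4-C9 forms. C1-C4 becomes single, and so do C7-C6 and C3-C9, while C6-C3 becomes a double bond. In the product, C1 and C4 each keep their groups.

That leaves open questions. Does the end bearing the alkene arm or the end bearing the carbonyl group stand closer to its diene carbon at the saddle point? How much bonding do these contacts carry there? Energies and coordinates stem from a neural network potential named OrbMol v2. The potential was fitted to ωB97M-V/def2-TZVPD. Energies and geometries both include a correction from a small network trained on like steps at the potential's target DFT level.

C1-C7 at the saddle point, 2.07 Å, is shorter than C4-C9, 2.35 Å. For comparison, the optimised product structure has a C1-C7 distance of 1.56 Å at the end of the path and C4-C9 measuring 1.58 Å at the end of the path.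

GFN2-xTB supplied the bond orders, of Wiberg's kind. What do the new contacts carry at the saddle point? The calculation assigns a C1-C7 bond order of 0.37 at the transition state and a C4-C9 bond order of 0.23.

And the bonds drawn in the two reactants? The alkene of the substrate shows a C1-C4 bond order of 1.37 at the saddle point. Within the diene unit, the saddle point has a C7-C6 bond order of 1.41, a C3-C9 bond order of 1.50 and a C6-C3 bond order of 1.40.

How high does the barrier lie? Numbers mean gas-phase electronic energy, measured from the starting minimum; at the reactant end the molecules form a single complex. For this step the calculation arrives at a barrier that comes to 19.0 kcal/mol. One arrangement and conformer of the partners was followed, and a lower one is not ruled out.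

Where does the step finish in energy? The computed answer is an energy change of -19.2 kcal/mol, from start to end of the path, the products staying together as one complex. A hydrogen bond that is not drawn joins a hydrogen on nitrogen of the diphenylsquaramide to a carbonyl oxygen (two bonds from C4) at all three points. The carbonyl group on the alkene lies away from the diene (exo), and the other approach is not told here.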